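`[CH2:7]=[O+:5][O-:9].C[C:2]1=[CH:6]CCC1=O>>C[C@:2]12C(=O)CC[C@H:6]1[O:9][O:5][CH2:7]2`

`[CH2:7]=[O+:5][O-:9].O=C1CC[CH:6]=[C:2]1Br>>O=C1CC[C@@H:6]2[O:9][O:5][CH2:7][C@:2]12Br`

One class holds both reactions shown: taken from left to right as drawn, either one is a 1,3-dipolar cycloaddition of a carbonyl oxide to an alkene.

The methyl member and the bromo member have the same carbonyl oxide on the left-hand side, with C7 as its methylene end, O5 as its middle atom and O9 as its terminal oxygen. Beside it stands a five-membered ring ketone whose ring double bond runs between C6 and C2, and C2 is the alkene carbon joined to the carbonyl carbon. The right-hand side of each reaction is one molecule: two five-membered rings sharing one bond, one of them the ketone ring. Two bonds form, C7-C2 and O9-C6, and these close the new ring of C2, C7, O5, O9 and C6. C7-O5 drops to a single bond, C2-C6 drops to a single bond, and the formal charges on O5 and O9 are gone. The one group changed is the one on C2: a methyl group in the methyl member, a bromo group in the bromo member. It sits directly on an atom whose bonds change. On the left-hand side that atom is an alkene carbon; on the right-hand side it also carries C7 and is one of the two atoms shared by the rings.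

Structures are not part of the comparison: reactants and products are the gas-phase ones in both media; reaction energies are ranked with their signs, the more negative being the lower, and not ranked at 1.0 kcal/mol or less apart; what is compared throughout is the electronic reaction energy at B3LYP-D3(BJ)/def2-SVP; for both members the reaction energy is taken between the separate, relaxed molecules of the two sides, right-hand side less left-hand side.

Taken in the gas phase, the reaction energy is -62.4 kcal/mol in the methyl member's case and -63.7 kcal/mol in the bromo member's: the bromo member is lower in reaction energy by 1.3 kcal/mol.

In a conductor-like polarizable continuum model of toluene, -59.8 kcal/mol is computed as the reaction energy of the methyl member, -60.3 kcal/mol as that of the bromo member: too close to call, the difference being 0.5 kcal/mol.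

On paper, the bromo member's reaction forwards and the methyl member's backwards add up to an exchange, whose energy is the bromo member's reaction energy less the methyl member's.

Between the gas phase and the conductor-like model of toluene the shifts in reaction energy are +2.6 kcal/mol for the methyl member, +3.4 kcal/mol for the bromo member; with its sign, the difference is -1.3 kcal/mol before and -0.5 kcal/mol after the change, 0.8 kcal/mol apart.

From 175 reactions of this class 196 pairs were formed and counted: this change of medium shifts a reaction energy by 2.3 kcal/mol and the difference within a pair by 0.3 kcal/mol, median sizes; in eight pairs out of ten the difference changes by at most 0.6 kcal/mol; a lower member can be named in the gas phase in 136 pairs: in the conductor-like model of toluene the same member is lower in 130, the other in none, and the call is too close in 6; that count includes this pair.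

If a further pair from the class is to be judged, the difference in the gas phase serves as the estimate in the conductor-like model of toluene, to within 0.6 kcal/mol eight times out of ten; the ranking is kept in 130 of 136 ranked pairs; the 0.3 kcal/mol of a difference compares with 2.3 kcal/mol for a reaction energy on its own: at least double; whether the continuum model is right in itself, these counts do not say.

The rule, applied to this pair, misses by 0.8 kcal/mol, outside the 0.6 kcal/mol allowed; and a ranking is possible in the gas phase (the bromo member lower) but not in the conductor-like model of toluene.

How often such an estimate holds was counted on some computed cases of the class; for further cases it may hold less often.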